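`C[S@@:9](=[O:4])[C:5]1([CH2:3]C#N)CCCCCC1`

Notes to self, drawing first. On C5, a ring carbon, sits S9, which carries a methyl group and O4; next to C5 is the methylene carbon C3, which carries the cyano group and H3. The step as drawn: `C[S@@:9](=[O:4])[C:5]1([CH2:3]C#N)CCCCCC1>>C[S:9][OH:4].N#C[CH:3]=[C:5]1CCCCCC1`. As drawn, from left to right, this step is a sulfoxide syn elimination. The left side is one molecule, a nitrile and a sulfoxide in one. Its ring has seven carbons. S9 is drawn with a defined configuration and with O4 doubly bonded to it, and neither side shows a formal charge. C5 bears no hydrogen; its four neighbours are S9, C3 and two ring carbons. The right side is two molecules. One is a small sulfenic acid: the methyl group on S9, S9 singly bonded to O4, and the former H3 on O4. S9 there has two neighbours and no drawn configuration. The other is an unsaturated nitrile, with C3 bearing the cyano group and one hydrogen, and C5 as the ring end of the carbon-carbon double bond. H3-O4 is the new bond. H3-C3 breaks, so H3 passes from C3 to O4. C5-S9 breaks as well, and the sulfur unit leaves the ring carbon. C3-C5 rises to a double bond. A reaction energy is the difference between the separate, relaxed molecules of the two sides; one set of geometries, optimised at B3LYP-D3(BJ)/def2-SVP, serves both levels; the comparison is of electronic energies in the gas phase. From B3LYP-D3(BJ)/def2-SVP to ωB97M-V/def2-TZVP this step's reaction energy goes from 7.2 kcal/mol to 13.5 kcal/mol; the shift is +6.3 kcal/mol. In this class, with 121 steps counted, the shift has its median at +6.0 kcal/mol; +4.6 kcal/mol to +7.3 kcal/mol holds eight of ten; this step, one of those counted, lies inside that span. As to a further step of the class, the estimate of the reaction energy at ωB97M-V/def2-TZVP is the value at B3LYP-D3(BJ)/def2-SVP plus 6.0 kcal/mol, with a margin of 1.4 kcal/mol (how far that span reaches from its median); such a margin covers the move from one level to the other and says nothing of the error left at the second. Worked on this step, 7.2 kcal/mol plus 6.0 kcal/mol makes 13.2 kcal/mol; at ωB97M-V/def2-TZVP the calculation gives 13.5 kcal/mol, 0.3 kcal/mol away, inside the margin; the rule aside, 6.3 kcal/mol separates the value at B3LYP-D3(BJ)/def2-SVP from the value at ωB97M-V/def2-TZVP.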